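The forecaster saw the structures, the bonds that change, the level and the medium, and it saw no number of the calculation: no energy, no length, no bond order. The reaction as drawn is `C[C:8](O)([C:9]#N)[CH2:6][OH:7]>>C[C:8](O)([OH:7])[CH2:6][C:9]#N`. In the reactant, C8 carries a methyl group, a hydroxyl group, the cyano group through C9 and the methylene carbon C6, and C6 carries the hydroxyl oxygen O7. In the product, O7 stands on C8, which now bears two hydroxyl groups beside the methyl group, and the cyano group stands on C6. Two bonds form, C6-C9 and C8-O7, and two break, C8-C9 and C6-O7. The bond that joins the two carbons bearing these groups stays in place. The reacting atoms form a ring of four atoms at the transition state.

The forecaster reasoned that the hydroxyl group and the cyano group would trade places in one concerted double migration across that central bond. It reasoned that an exchange of this kind between two saturated carbons would be a four-electron process with nothing in the cyclic array to stabilise it. With no catalyst and no charge to drive the exchange, the barrier should stand above the range of ordinary pericyclic steps. The forecaster thought the cyano carbon could bridge two centres with ease. The forecaster judged the hydroxyl oxygen a poor bridging partner, since it would have to spread its bonding over two carbons while holding its proton. The forecaster assumed that the two breaking bonds had comparable strength and that the forming bonds mirrored them on the other carbon. The transition state was therefore expected to sit midway between reactant and product. The forecaster guessed one figure for the barrier and one stretched length each for C8-C9 and C6-O7.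

The calculation locates a saddle point with a single imaginary frequency of 656i cm-1. What follows is electronic energy at ωB97M-V/def2-TZVP on geometries from B3LYP-D3(BJ)/def2-SVP in the gas phase wherever nothing else is named, with each barrier counted from the minimum at the reactant end of the path. The climb comes out as a barrier of 81.5 kcal/mol in electronic energy above the minimum at the reactant end of the path at ωB97M-V/def2-TZVP//B3LYP-D3(BJ)/def2-SVP in the gas phase. The blind forecast of 66.0 kcal/mol for the barrier in electronic energy above the minimum at the reactant end of the path at ωB97M-V/def2-TZVP//B3LYP-D3(BJ)/def2-SVP in the gas phase came out 15.5 kcal/mol too low. Past the saddle point the path ends at the product, and the step closes with a reaction energy in electronic energy between the minima at the two ends of the path at ωB97M-V/def2-TZVP//B3LYP-D3(BJ)/def2-SVP in the gas phase that comes to -12.4 kcal/mol.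

The geometry comes next, beginning with the two bonds that break. C8-C9, the link to the cyano group, runs from a C8-C9 distance of 1.48 Å at the reactant end of the path to a C8-C9 distance of 2.53 Å at the transition state. The forecast of 2.02 Å for C8-C9 came out 0.51 Å too short. C6-O7, the link to the hydroxyl oxygen, runs from a C6-O7 distance of 1.40 Å at the reactant end of the path to a C6-O7 distance of 1.70 Å at the transition state. The forecast of 1.95 Å for C6-O7 came out 0.25 Å too long. The new bond C6-C9 goes from a C6-C9 distance of 2.29 Å to a C6-C9 distance of 1.46 Å at the product end of the path. The new bond C8-O7 goes from a C8-O7 distance of 1.90 Å at the transition state to a C8-O7 distance of 1.41 Å at the product end of the path. The vibration at the saddle point divides its motion among these four bonds. Of the stretching of the four forming and breaking bonds in the imaginary mode, C6-C9 makes up 41%, and of the stretching of the four forming and breaking bonds in the imaginary mode, C6-O7 makes up 40%. Of the stretching of the four forming and breaking bonds in the imaginary mode, C8-O7 makes up 15%, and of the stretching of the four forming and breaking bonds in the imaginary mode, C8-C9 makes up 3%.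

By bond order is meant the Wiberg bond order in the IAO basis, by charge the IAO charge, at B3LYP-D3(BJ)/def2-SVP. The cyano carbon passes from a charge of 0.10 e on C9 at the reactant end of the path to a charge of -0.32 e on C9 at the transition state. Its old partner passes from a charge of 0.20 e on C8 at the reactant end of the path to a charge of 0.45 e on C8 at the transition state. The oxygen shows a charge of -0.53 e on O7 at the reactant end of the path and then a charge of -0.54 e on O7 at the transition state. The methylene carbon shows a charge of -0.02 e on C6 at the reactant end of the path and then a charge of -0.06 e on C6 at the transition state.

The bond orders at the saddle point come in two pairs. The bond order of C6-C9 at the transition state, 0.27, is smaller than that of C8-O7, 0.38. The bond order of C6-O7 at the transition state, 0.58, is larger than that of C8-C9, 0.06. Progress along each bond's own change completes the account. C8-C9 has made 94% of its change in bond order at the transition state, and C6-O7 has made 44% of its change in bond order. C6-C9 has made 25% of its change in bond order, and C8-O7 has made 37% of its change in bond order. On average the four forming and breaking bonds stand at 50% of their change in bond order. The blind forecast that the transition state would be central holds: the saddle point is central.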